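`O=S(=O)(c1ccccc1)[CH:4]=[N+:2]=[N-:8].C[C:7]#[CH:5]`

On the diazo carbon C4 sits a phenylsulfonyl group, whose sulfur carries two doubly bonded oxygens and a phenyl ring; C4 also bears one hydrogen. On the alkyne, C7 bears a methyl group and C5 bears one hydrogen. The reaction as drawn is `O=S(=O)(c1ccccc1)[CH:4]=[N+:2]=[N-:8].C[C:7]#[CH:5]>>C[C:7]1=[CH:5][C@@H:4](S(=O)(=O)c2ccccc2)[N:2]=[N:8]1`. The step drawn here, read from left to right, is a 1,3-dipolar cycloaddition of a diazo compound to an alkyne. The left side holds two separate molecules. The diazo compound `O=S(=O)(c1ccccc1)[CH:4]=[N+:2]=[N-:8]` has an open chain of C4, N2 and N8, with a formal positive charge on the central N2 and a formal negative charge on the terminal N8. The alkyne `C[C:7]#[CH:5]` is propyne, a chain of three carbons with the C5-C7 triple bond at its end. The right side holds one molecule, `C[C:7]1=[CH:5][C@@H:4](S(=O)(=O)c2ccccc2)[N:2]=[N:8]1`, with a ring of five atoms in the order C4, C5, C7, N8, N2. Two bonds form: C4-C5 joins the diazo carbon to the alkyne carbon that bears hydrogen, and N8-C7 joins the terminal nitrogen to the alkyne carbon that bears the methyl group. The C4-N2 bond drops to a single bond. The C5-C7 bond is a double bond in the ring. The formal charges on N2 and N8 are gone from the product. C4 has four single bonds in the ring compound, to sulfur, hydrogen, N2 and C5, and this stereocentre is drawn with one configuration. Each reaction energy is taken between the separate, relaxed molecules of the two sides; the geometries come from B3LYP-D3(BJ)/def2-SVP and stay the same at both levels; all energies are electronic energies in the gas phase. From B3LYP-D3(BJ)/def2-SVP to B3LYP-D3(BJ)/def2-TZVP this step's reaction energy goes from -57.2 kcal/mol to -50.1 kcal/mol; the shift is +7.1 kcal/mol. In this class, with 479 steps counted, shifts run from +4.5 kcal/mol to +7.5 kcal/mol in eight cases of ten, with a median of +5.4 kcal/mol; this step, one of those counted, lies inside that span. Given a further step of the class, add 5.4 kcal/mol to the value at B3LYP-D3(BJ)/def2-SVP, and the result estimates that step's reaction energy at B3LYP-D3(BJ)/def2-TZVP, with a margin of 2.1 kcal/mol, as far as that span reaches from the median; it is the shift's spread that the margin measures: how near either level comes to the true value is another matter. Worked on this step, -57.2 kcal/mol plus 5.4 kcal/mol makes -51.8 kcal/mol, where B3LYP-D3(BJ)/def2-TZVP gives -50.1 kcal/mol; the two values lie 1.7 kcal/mol apart, inside the margin.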